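Groups at the reacting atoms, read off `C[C:7]#[C:6][CH2:2][C:1](N)=O>>C[C:7](=[C:6]=[CH2:2])[C:1](N)=O`: C1 is the carbonyl carbon of a primary amide group, carrying the oxygen and the amino nitrogen; C2 is a methylene with two hydrogens; C6 carries no substituent at all, only its chain neighbours; C7 carries a methyl group. A class means here the same pattern of bonds that form, break or change their order, between the same elements; its members are steps of two public data sets, computed anew. One neutral molecule goes in and one comes out, with the same atoms on both sides and no formal charge anywhere. The reactant is an open chain that reads methyl group, C7, C6, C2, C1, with a carbon-carbon triple bond between C7 and C6 and the amide group at the end of the chain. All four reacting atoms are carbon. C2-C1 breaks, and C1-C7 forms as the new bond. C1 has three neighbours at both ends of the step: the oxygen, the nitrogen and one carbon, which is C2 in the reactant and C7 in the product. C6-C7 drops to a double bond, and C2-C6 rises to a double bond. At the saddle point C1, C2, C6 and C7 form a ring of four atoms. The carbon-oxygen and carbon-nitrogen bonds of the amide group stay as drawn, the methyl group stays on C7, and the two hydrogens stay on C2. New in the product is an allene unit: C6 stands between two double bonds, C2 is a terminal methylene, and C7 bears the methyl group and the amide group. Geometries from B3LYP-D3(BJ)/def2-SVP; on them electronic energies in the gas phase, barriers from the minimum at the reactant end of the path. Between B3LYP/def2-SVP and B3LYP-D3(BJ)/def2-SVP this step's barrier moves by -1.8 kcal/mol: from 79.6 kcal/mol to 77.8 kcal/mol. Its class, 32 steps computed alike, has a median of -0.9 kcal/mol for that change, with eight of ten from -1.7 kcal/mol to -0.5 kcal/mol: this step lies under the lower end of that span. What to allow for on a next step of this class computed alike: 0.8 kcal/mol around the barrier at B3LYP/def2-SVP with the class's median added, as in eight of ten or more of these steps. This step's own sum, 78.7 kcal/mol, misses its barrier at B3LYP-D3(BJ)/def2-SVP by 0.9 kcal/mol: more than the allowance; without the median added the miss is 1.8 kcal/mol; this step is itself among the 32 steps counted.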